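Three bonds have to change in this step, and the drawing names them: `CC[CH2:1][C:8](C)(C)[Se@:6](C)=[O:4]>>CC[CH:1]=[C:8](C)C.C[Se:6][OH:4]`. H1-O4 forms, H1-C1 breaks and C8-Se6 breaks. As drawn, from left to right, this step is a selenoxide syn elimination. The reactant, `CC[CH2:1][C:8](C)(C)[Se@:6](C)=[O:4]`, has Se6 bonded to three partners: a methyl group, O4 through a double bond, and C8. C8 carries two methyl groups besides Se6 and C1. C1 carries H1, another hydrogen and an ethyl group. H1 passes from C1 to O4, and Se6 leaves C8 and takes O4 with it. C1-C8 rises to a double bond, which gives the alkene `CC[CH:1]=[C:8](C)C`. The other product is `C[Se:6][OH:4]`, in which O4, now bonded to the former H1, is singly bonded to Se6. Nothing was optimised in a solvent model: the gas-phase geometries are kept, and the energy in such a model is computed on them as they are; as its zero a barrier has the reactant at its lowest located minimum; all barriers rest on electronic energies from B3LYP-D3(BJ)/def2-SVP. In a conductor-like polarizable continuum model of acetonitrile this step's barrier is 19.2 kcal/mol; in the SMD (solvation model based on density) continuum model of acetonitrile it is 19.0 kcal/mol, and the shift is -0.2 kcal/mol. In the class as counted, 148 steps, the barrier shifts by a median of -0.4 kcal/mol, in eight of ten steps by -0.7 kcal/mol to -0.1 kcal/mol; this step is one of the counted; it lies within that span. When a further step of the class is taken up, the estimate of the barrier in the SMD model of acetonitrile is the value in the conductor-like model of acetonitrile less 0.4 kcal/mol; the margin on that is 0.3 kcal/mol, the span's greatest distance from the median; the margin speaks of the shift alone and leaves open whether either model is right; with 0.3 kcal/mol of margin on 0.4 kcal/mol, eight cases of ten share the sign of the shift, while its size runs from -0.7 kcal/mol to -0.1 kcal/mol: which way is settled, how far is not. Worked through for this step, 19.2 kcal/mol less 0.4 kcal/mol equals 18.8 kcal/mol, and the calculation in the SMD model of acetonitrile has 19.0 kcal/mol; the gap, 0.2 kcal/mol, lies inside the margin; with nothing taken off the gap would be the same, 0.2 kcal/mol. On the same geometries the more reliable ωB97M-V/def2-TZVP puts this step's gas-phase barrier 8.1 kcal/mol higher than B3LYP-D3(BJ)/def2-SVP does.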